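Let us put on the board what the forecaster could see, and what it could not. It had the drawn reaction, `CC[C:9](=O)[CH2:3][CH2:2]C>>C[CH:2]=[CH2:3].CC[CH:9]=O`, the bonds that change, the level of theory and the medium. It had no number of the calculation. The reactant `C[CH2:2][CH2:3][C:9](=O)CC` falls apart into `[CH2:3]=[CH:2]C` and `CC[CH:9]=O`. Reading the labels: C9 is the carbonyl carbon, C3 is the methylene carbon next to it, C2 is the carbon beyond that, and H2 sits on C2. C9-H2 forms. C2-H2 breaks, and C3-C9 breaks. In the products C2 and C3 are joined by a double bond. The reacting atoms H2, C2, C3 and C9 close a ring of four atoms at the transition state.

From that ring the forecaster reasoned toward the barrier. It reasoned that four centres would give poor orbital overlap and an awkward geometry around the hydrogen in flight. The forecaster thought that a wider arrangement, with the hydrogen going to oxygen, would be the more comfortable one. The forecaster concluded that the barrier should be very high, and it expected a little help from the methyl group on C2.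

For the geometry, the forecaster judged the carbonyl carbon to be a poor acceptor of hydrogen compared with oxygen. The hydrogen transfer should therefore be fairly advanced before the carbon-carbon bond lets go. It expected the breaking carbon-carbon bond to be considerably stretched at the saddle point, and it expected the new bond to hydrogen to be intermediate between bonded and unbonded. The forecaster argued that much reorganisation would be needed before any stabilisation from the products could appear, and it guessed a central transition state.

Now we turn to the calculation, and we take the geometry before the energy. We start with the new bond to hydrogen, where the optimised saddle point has C9-H2 at 1.23 Å at the transition state, against C9-H2 at 1.12 Å at the product end of the path. For this distance, the blind forecast of 1.45 Å for C9-H2 at the transition state came out 0.22 Å too long. Next on the board is the carbon-carbon bond, which goes from C3-C9 at 1.52 Å at the reactant end of the path to C3-C9 at 1.71 Å at the transition state. The forecast of 2.10 Å for C3-C9 came out 0.39 Å too long. The old bond to hydrogen completes the ring, with C2-H2 at 1.10 Å at the reactant end of the path and C2-H2 at 1.72 Å at the transition state.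

How far has each bond come? A word on the bookkeeping: the charges are IAO charges and the bond orders are of Wiberg's kind, in the IAO basis, at B3LYP-D3(BJ)/def2-SVP. By that measure C9-H2 has covered 72% of the way to its product bond order at the transition state, and C2-H2 has covered 79% of the way to its product bond order. For the carbon-carbon bond, C3-C9 has covered 29% of the way to its product bond order. The bond between the two future alkene carbons shows a bond order of 1.18 for C3-C2. We also note that on average the three forming and breaking bonds stand at 60% of their change in bond order, with a synchronicity of 0.74 at the transition state. On where the saddle point sits along the path: the blind forecast that the transition state would be central does not hold: this is a late transition state.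

That leaves the height. Our convention: the level is ωB97M-V/def2-TZVP//B3LYP-D3(BJ)/def2-SVP in the gas phase and the energies are given in electronic energy, unless something else is named; a barrier is counted from the minimum at the reactant end of the path. Between the ends of the path we find a reaction energy of 25.6 kcal/mol in electronic energy between the minima at the two ends of the path at ωB97M-V/def2-TZVP//B3LYP-D3(BJ)/def2-SVP in the gas phase. Across the three functionals, the barrier in electronic energy above the minimum at the reactant end of the path in the gas phase, always with the saddle point and the minima on both sides as optimised at B3LYP-D3(BJ)/def2-SVP, comes to 74.9 kcal/mol at B3LYP-D3(BJ)/def2-SVP, 76.7 kcal/mol at M06-2X/def2-TZVP and 77.3 kcal/mol at ωB97M-V/def2-TZVP. As to the height, the blind forecast of 75.0 kcal/mol for the barrier in electronic energy above the minimum at the reactant end of the path at ωB97M-V/def2-TZVP//B3LYP-D3(BJ)/def2-SVP in the gas phase came out 2.3 kcal/mol too low.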